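Question: in the step `C1CC1[CH2:8][OH:9].C/[CH:2]=[N:6]/C>>C1CC1[CH:8]=[O:9].C[CH2:2][NH:6]C`, which bonds change, and between which named atoms? In `[OH:9][CH2:8]C1CC1`, the reacting carbon C8 is a methylene carbon that bears the hydroxyl oxygen O9 and stands directly on a three-membered carbon ring; H8 sits on C8 and H9 on O9. In `C/[CH:2]=[N:6]/C`, C2 carries a methyl group and a hydrogen, N6 carries a methyl group, and a double bond joins C2 and N6. The step drawn here, read from left to right, is an uncatalysed transfer of two hydrogens from an alcohol to an imine. The H8-C8 bond breaks and the H8-C2 bond forms. The O9-H9 bond breaks and the H9-N6 bond forms. C8-O9 rises to a double bond, giving the aldehyde `[O:9]=[CH:8]C1CC1`. C2-N6 drops to a single bond, giving the amine `C[CH2:2][NH:6]C`, where C2 is the methylene carbon of an ethyl group on N6 and N6 bears the former H9. All barriers rest on electronic energies from B3LYP-D3(BJ)/def2-SVP; the structures are the gas-phase ones throughout, and a solvent model is laid on them in single-point calculations; a barrier is counted from the separated molecules. In the gas phase this step's barrier is 19.5 kcal/mol; in a conductor-like polarizable continuum model of toluene it is 19.9 kcal/mol, a shift of +0.4 kcal/mol with the change of medium. In the class as counted, 167 steps, the shifts centre on a median of +0.8 kcal/mol, with eight of ten inside +0.4 kcal/mol to +1.1 kcal/mol; this step belongs to those counted and lies at the lower edge of that span. With a further step of the class in view, add 0.8 kcal/mol to the value in the gas phase, and the result estimates that step's barrier in the conductor-like model of toluene; the margin on that is 0.4 kcal/mol, the farthest that the span runs from its median; what the margin covers is the shift's spread among the counted steps, not a model's error. Taking this step as the case, 19.5 kcal/mol plus 0.8 kcal/mol is 20.3 kcal/mol, beside 19.9 kcal/mol computed in the conductor-like model of toluene, a distance of 0.4 kcal/mol, inside the margin; with nothing added the gap would be the same, 0.4 kcal/mol. B3LYP-D3(BJ)/def2-SVP puts this step's gas-phase barrier too low: on the same geometries ωB97M-V/def2-TZVP gives 29.6 kcal/mol.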